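`[Au+:4]<-1(<-[P:5](C)(C(C)(C)C)C(C)(C)C)<-[C:2](C)#[C:1]1c1c(ccc(c1[NH2:3])NC1CCCCCCC1)S(=O)(NCC)=O>>[Au:4](<-[P:5](C(C)(C)C)(C(C)(C)C)C)[C:1]1=[C:2](C)[NH2+:3]c2c1c(S(=O)(NCC)=O)ccc2NC1CCCCCCC1`. The answer begins at the far end of the start structure, with the cyclooctyl ring. Its ring carbon carries a secondary amine nitrogen, and that nitrogen sits on a benzene ring. The neighbouring benzene carbon carries the primary amine N3. The carbon after that one carries the alkyne carbon C1, and the following carbon carries a sulfonyl group with an ethylamino group on sulfur. From the benzene ring the walk goes out along the alkyne: C1 is triple-bonded to C2, C2 carries a methyl group, and both alkyne carbons are held side-on by the metal Au4. The step is the attack of an ortho heteroatom on an aryl alkyne bound to gold. At the start Au4 carries di-tert-butylmethylphosphine. The energies and geometries rest on a neural network potential named OrbMol v2. The whole bears one positive charge overall, with no counterion.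

The end structure holds an indole skeleton, with Au4 on C1 alone, the methyl group still on C2, and P5 still on Au4. The sulfonyl group and the cyclooctylamino group stay on the benzene ring. By the drawing, C2-N3 forms, and Au4-C2 breaks.

The drawing leaves the shape of the path open. How far has N3 come towards C2 at the saddle, and how far has the metal gone from C2? At the transition state C2-N3 is 2.23 Å, in the second minimum 1.52 Å. Au4-C2 runs from 2.29 Å through 2.67 Å in the transition state to 3.02 Å. Where does the metal go as it leaves C2? At the transition state Au4-C1 comes to 2.12 Å; it is 2.32 Å in the first minimum and 2.08 Å in the second minimum. In the first minimum the angle Au4-C1-C2 is 73°, at the saddle point 101°, in the second minimum 123°. Does the line through phosphorus, gold and carbon hold its shape? The angle P5-Au4-C1 moves from 179° at the saddle to 178° in the second minimum. What becomes of the alkyne bond itself? C1-C2 runs from 1.22 Å through 1.26 Å in the transition structure to 1.33 Å.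

What does the step cost? OrbMol v2 aims to copy ωB97M-V/def2-TZVPD, and a small network trained at this level on like steps corrected its electronic energies. The electronic energies hold no zero-point energy. The zero is the first minimum, with gas-phase electronic energy, unless said otherwise. The step carries a barrier of 13.9 kcal/mol in electronic energy, with 13.5 kcal/mol as the free energy of activation at 298 K and one atmosphere (low modes treated after Grimme). The barrier is that of one initial conformer. Where does the step end? Counted from the start, the final form is 3.5 kcal/mol lower in electronic energy. The thermal terms were taken from the potential without the correction. In free energy at 298 K the end lies at 0.1 kcal/mol against the start. Only this step of the cycle was calculated.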